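Across `CC[S:6]([CH2:5][CH3:1])=[N:8]S(=O)(=O)c1ccc(Br)cc1>>[CH2:1]=[CH2:5].CC[S:6][NH:8]S(=O)(=O)c1ccc(Br)cc1`, the bonds to be made and broken are H1-N8, which forms, and H1-C1 and C5-S6, which break. The step drawn here, read from left to right, is a syn elimination of a sulfilimine over five centres, the nitrogen taking the beta hydrogen, giving an alkene and a sulfenamide. The reactant `CC[S:6]([CH2:5][CH3:1])=[N:8]S(=O)(=O)c1ccc(Br)cc1` has a sulfur atom, S6, bonded to two ethyl groups and joined by a double bond to N8. No formal charge is drawn on either atom. N8 also carries a sulfonyl group, whose sulfur bears two oxygens and a benzene ring with bromine para to the sulfonyl group. In the reactant N8 bears no hydrogen, its bonds running to S6 and to the sulfonyl sulfur. One of the two ethyl groups supplies the reacting carbons: C5 is its methylene carbon, bonded to S6, and C1 is its methyl carbon, bearing H1 and two further hydrogens. The reacting atoms are H1, C1, C5, S6 and N8. The products are the alkene `[CH2:1]=[CH2:5]`, in which C1-C5 rises to a double bond and C1 and C5 each bear two hydrogens, and the sulfenamide `CC[S:6][NH:8]S(=O)(=O)c1ccc(Br)cc1`, in which N8 bears the former H1 and S6, now bonded to the remaining ethyl group, is joined to N8 by a single bond. B3LYP-D3(BJ)/def2-SVP, gas phase, for energies, geometries and harmonic frequencies alike; in this class one molecule passes through the saddle point, and both barriers count from the reactant at its lowest located minimum. The zero-point energy is the vibrational energy left at absolute zero; the saddle point's share less the starting point's is added to the electronic barrier. In electronic energy the barrier is 23.4 kcal/mol, with zero-point energy 19.8 kcal/mol: this step's correction comes to -3.6 kcal/mol. The class is counted over 95 steps: their median correction is -3.7 kcal/mol, and four in five of them fall between -3.9 kcal/mol and -3.5 kcal/mol; the step told here lies inside that range. With 3.7 kcal/mol taken off, the electronic barrier met the barrier with zero-point energy within 0.2 kcal/mol in at least four of five counted steps; the same serves for a further step of the class. Here: 23.4 kcal/mol less 3.7 kcal/mol leaves 19.7 kcal/mol, against 19.8 kcal/mol computed: 0.1 kcal/mol apart, inside the margin.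

How often such an estimate holds was counted on some computed cases of the class; for further cases it may hold less often.

On the same geometries the more reliable ωB97M-V/def2-TZVP gives this step an electronic barrier of 35.1 kcal/mol.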